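The reactant `C[C@H:7]1[C:3](=[O:8])[CH2:1][CH:2]=[C:4]1Br` is a five-membered ring ketone. Its carbonyl carbon C3 lies between two saturated carbons. On one side stands C7, which carries a methyl group and a hydrogen and is the one stereocentre of the molecule. On the other side stands C1, a methylene group. The ring double bond joins C2 to C4, and C4 bears the bromine. C4 is also bonded to C7, and C2 to C1, which gives a chain of four carbons running from C7 through C4 and C2 to C1, closed into the ring by C3.

For the Z-alkene path the labelled reaction is `C[C@H:7]1[C:3](=[O:8])[CH2:1][CH:2]=[C:4]1Br>>C/[CH:7]=[C:4](\Br)[CH:2]=[CH2:1].[C-:3]#[O+:8]`. The bonds C7-C3 and C1-C3 break, and C3 leaves with O8 as carbon monoxide, `[C-]#[O+]`. Along the remaining chain, C7-C4 rises to a double bond, C2-C1 rises to a double bond, and C4-C2 drops to a single bond, while in the departing carbon monoxide C3-O8 rises to a triple bond. Both paths start from this reactant and change these same bonds. They part at one feature: the arrangement around the C7-C4 double bond of the product. C7 there holds the methyl group and a hydrogen, and C4 holds the bromine and C2. With the methyl group on the side of the bromine, the product is the Z-alkene, `[CH2:1]=[CH:2]/[C:4](Br)=[CH:7]/C`. With the methyl group on the side of C2, it is the E-alkene, `C=C/C(Br)=C\C`.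

The forecaster pictured a cheletropic extrusion and mistakenly supposed that the two ring ends would turn in the same sense, whereas in a thermal extrusion of this kind they turn in opposite senses. The forecaster reasoned that the methyl group on C7 would swing outward on the way to the Z-alkene and inward on the way to the E-alkene. It reasoned that inward motion would press the methyl group toward the inward-turning hydrogen on C1 and toward the departing carbon monoxide. It thought that outward motion would bring the methyl group toward the bromine on C4. It judged that this contact would be milder than the inward one, since the bromine would stand on the far carbon of the forming double bond. The forecaster assumed that the electronic part of the extrusion would be identical on both paths, so that only these contacts would separate them. The forecaster expected that the Z-alkene path would have the lower barrier, and it guessed a definite size for the gap.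

Unless something else is named, an energy here is an electronic energy at ωB97M-V/def2-TZVP on geometries from B3LYP-D3(BJ)/def2-SVP in the gas phase, and a barrier is counted from the reactant at its lowest located minimum. On the direction of the gap, the blind forecast that the Z-alkene path would have the lower barrier holds: the barrier in electronic energy above the reactant at its lowest located minimum at ωB97M-V/def2-TZVP//B3LYP-D3(BJ)/def2-SVP in the gas phase on the E-alkene path, 59.4 kcal/mol, is higher than that on the Z-alkene path, 54.5 kcal/mol. The blind forecast of 2.5 kcal/mol for the gap by which the Z-alkene path would lie below the other, both barriers taken in electronic energy above the reactant at its lowest located minimum at ωB97M-V/def2-TZVP//B3LYP-D3(BJ)/def2-SVP in the gas phase, came out 2.4 kcal/mol too small. In the calculation, the barrier in electronic energy above the reactant at its lowest located minimum at ωB97M-V/def2-TZVP//B3LYP-D3(BJ)/def2-SVP in the gas phase of the Z-alkene path lies 4.9 kcal/mol below that of the E-alkene path, and the Z-alkene path is favoured over the E-alkene path, of the paths computed.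

The next question concerns the saddle points themselves. Progress there is counted in bond orders, and by bond order is meant the Wiberg bond order in the IAO basis, at B3LYP-D3(BJ)/def2-SVP. As to the position on each path, the transition state is central in both paths. Within the Z-alkene path the two bonds to C3 are the pair to set against each other, and C7-C3 and C1-C3 are about equally far along at the Z-alkene transition state. Across the two paths, the two paths are about the same in the mean share of their change in bond order that the two breaking bonds have made, the share of its change in bond order that C7-C3 has made, the share of its change in bond order that C1-C3 has made and the synchronicity, all at the transition state.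

The products remain. Each path ends in carbon monoxide and its own bromine-bearing diene. For the two sides of each reaction, the reaction energy in electronic energy between the separate, relaxed molecules of the two sides at ωB97M-V/def2-TZVP//B3LYP-D3(BJ)/def2-SVP in the gas phase on the Z-alkene path, 23.2 kcal/mol, is lower than that on the E-alkene path, 25.0 kcal/mol. A second pair of barriers completes the comparison: the barrier in electronic energy above the reactant at its lowest located minimum at B3LYP-D3(BJ)/def2-SVP in the gas phase on the Z-alkene path, 51.8 kcal/mol, is lower than that on the E-alkene path, 56.6 kcal/mol.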